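Two small molecules meet here: `N[C:4](N)=[NH:3]` and `C[NH:5][CH3:6]`. In the first, C4 carries two amino groups and is doubly bonded to N3, which bears one hydrogen. In the second, N5 carries a methyl group, the hydrogen H5 and the carbon C6, and H6 is one of the hydrogens on C6.

The products are `C[N:5]=[CH2:6]` and `N[CH:4](N)[NH2:3]`. Reading one side against the other shows what has to happen. H6 leaves its carbon and ends up on N3: C6-H6 breaks and H6-N3 forms. H5 leaves its nitrogen and ends up on C4: N5-H5 breaks and H5-C4 forms. Between the two donor atoms, C6-N5 rises to a double bond. Between the two receiving atoms, C4-N3 drops to a single bond. The reacting atoms form a ring of six atoms at the transition state: C6, H6, N3, C4, H5 and N5.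

That leaves several things open. Do the two hydrogens cross in one stage or in two? Which transfer comes first along the path? Where on the path does the energy reach its top, and how high is it?

Two conventions are needed to follow the path. On the energies, energies are given in electronic energy at B3LYP-D3(BJ)/def2-SVP in the gas phase, unless something else is named, and a barrier is counted from the complex of the two partners. On the bonds, the bond orders are of Wiberg's kind, in the IAO basis and the charges are IAO charges.

The shape of the path is the thing to settle at the outset, and in the calculation the path runs in one stage.

Now to the reactant end. What matters there is how close each hydrogen stands to the atom that will receive it, and how it is still held by the atom it is drawn on. The computed path shows that at 2% of the stretch of the path in which the bonds change the electronic energy at B3LYP-D3(BJ)/def2-SVP in the gas phase is 28.1 kcal/mol above the complex of the two partners, with H5-C4 at 1.88 Å (bond order 0.04), H6-N3 at 1.73 Å (0.09), N5-H5 at 1.03 Å (0.88), C6-H6 at 1.10 Å (0.86).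

Which of the two hydrogens is handed over first? Each transfer has a breaking and a forming bond, and the question can be put across the two transfers. For the new bond to nitrogen and the new bond to carbon, along the path H6-N3 changes before H5-C4. For the two bonds that are given up, along the path C6-H6 changes before N5-H5.

Where does the top of the path lie within this sequence? By the optimised saddle point, the transition state comes at 42% of the stretch of the path in which the bonds change.

How high is that top? The climb comes out as a barrier of 62.2 kcal/mol in electronic energy above the complex of the two partners at B3LYP-D3(BJ)/def2-SVP in the gas phase. On the same geometry, the second method yields a barrier of 71.8 kcal/mol in electronic energy above the complex of the two partners at ωB97M-V/def2-TZVP//B3LYP-D3(BJ)/def2-SVP in the gas phase.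

Beyond the saddle point the thing to look at is H5, on its way from N5 to C4, and the distance that H6 has put between itself and C6. Toward the product end, at 77% of the stretch of the path in which the bonds change the electronic energy at B3LYP-D3(BJ)/def2-SVP in the gas phase is 41.8 kcal/mol above the complex of the two partners, with H5-C4 at 1.11 Å (bond order 0.79), H6-N3 at 1.00 Å (0.88), N5-H5 at 1.59 Å (0.13), C6-H6 at 1.99 Å (0.04).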